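`C=[C:6]=[N+:1]([O-:8])[C:7](N)=O`

Let us put the bond changes on the board. C7-C6 forms. C7-N1 breaks. That is the whole of what the drawing asks for in terms of connections, and the rest is bookkeeping around those two lines.

The reactant is `C=[C:6]=[N+:1]([O-:8])[C:7](N)=O`. N1 carries a formal positive charge and is drawn with a double bond to C6, a single bond to the negatively charged O8, and a single bond to C7. C7 is the carbonyl carbon of a primary amide group. C6 is the middle carbon of a cumulated unit, with a terminal methylene on its other side.

The product is `C=[C:6]([C:7](N)=O)[N:1]=[O:8]`. Here the amide carbon C7 sits on C6, the methylene is still doubly bonded to C6, and N1 and O8 are drawn as a neutral nitroso group on C6. In the drawings C6-N1 drops to a single bond and N1-O8 rises to a double bond.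

So the amide group walks from nitrogen to the neighbouring carbon. The three reacting atoms, N1, C6 and C7, make up a ring of three atoms at the transition state.

What do we want to know? Where are the two bonds of C7 as we move along the path? Which of them changes ahead of the other, or do they go hand in hand? How high is the top?

Two conventions go in the corner of the board. For the energies, what follows is electronic energy at B3LYP-D3(BJ)/def2-SVP in the gas phase wherever nothing else is named, with each barrier counted from the minimum at the reactant end of the path. For the bonds, the bond orders are of Wiberg's kind, in the IAO basis.

Now we walk from the reactant end, with our eyes on C7 and its two partners. We stop at a place on the way up and look at both distances from the amide carbon: 25% into the stretch of the path in which the bonds change, the electronic energy at B3LYP-D3(BJ)/def2-SVP in the gas phase stands at 20.6 kcal/mol above the minimum at the reactant end of the path; C7-C6 is 2.37 Å long (bond order 0.03), C7-N1 is 1.82 Å long (0.51).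

Next we go over to the other side of the hill, close to the product end, and put the same two distances side by side again. There, 98% into that stretch the energy stands at 6.1 kcal/mol; C7-C6 is 1.64 Å long (bond order 0.84), C7-N1 is 2.30 Å long (0.02).

Between those two stops lies the top. For its position the calculation gives a clear mark: the transition state lies at 58% of the stretch of the path in which the bonds change.

And its height? The calculation gives a barrier of 38.6 kcal/mol in electronic energy above the minimum at the reactant end of the path at B3LYP-D3(BJ)/def2-SVP in the gas phase. On the same geometries, the second method gives a barrier of 40.2 kcal/mol in electronic energy above the minimum at the reactant end of the path at ωB97M-V/def2-TZVP//B3LYP-D3(BJ)/def2-SVP in the gas phase.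

That leaves the question of sequence for the two bonds of the amide carbon, and the calculation finds that along the path C7-N1 changes before C7-C6.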